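A: On the left of `C[C@:7]1(C2CCC2)[CH2:9][C:8](=O)[O:3]1>>C[C:7](C1CCC1)=[CH2:9].O=[C:8]=[O:3]`, C7 carries a methyl group and a cyclobutyl group, and its other two bonds go to O3 and C9.

B: And the ring that holds those two bonds?

A: It has four atoms: C7, C9, C8 and O3. C9 is a methylene group between C7 and C8. C8 is a carbonyl carbon, with its double-bonded oxygen outside the ring and O3 as its single-bonded partner inside it. So the ring is a lactone, an ester group closed on itself.

B: Does the cyclobutyl group take part?

A: As drawn, its ring appears unchanged on both sides of the arrow, and so does the methyl group. Both stand on C7 throughout.

B: What happens to the lactone ring, then?

A: Two bonds break, C9-C8 and C7-O3. The ring comes apart into two molecules.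

B: And the two remaining ring bonds?

A: C9-C7 rises to a double bond, which gives the alkene. O3-C8 rises to a double bond as well, and C8 leaves as carbon dioxide, its two oxygens being O3 and the former carbonyl oxygen. All four ring bonds change: two break and two become double bonds.

B: What becomes of C7 as a stereocentre?

A: As drawn, C7 has four different neighbours: the methyl group, the cyclobutyl group, O3 and C9. In the alkene it has three neighbours, the methyl group, the cyclobutyl group and C9, and the stereocentre is gone.

B: How high is the barrier to all this?

A: Energies are electronic, at B3LYP-D3(BJ)/def2-SVP; the barrier is counted from the minimum at the reactant end of the path; each number in a solvent rests on single points at the gas-phase geometries and is set against the gas phase; 0.5 kcal/mol or less counts as about the same.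

B: The calculation finds a barrier of 31.7 kcal/mol in the gas phase.

A: With the conductor-like model, acetonitrile lowers the barrier by 4.5 kcal/mol; toluene lowers it by 2.3 kcal/mol.

B: With SMD, acetonitrile lowers the barrier by 4.0 kcal/mol; toluene lowers it by 1.8 kcal/mol.

A: For each solvent the two continuum models, the conductor-like one and SMD, give barriers within 0.5 kcal/mol of each other.

B: The charges are IAO charges.

A: The labelled atoms are C7, C9, C8 and O3 as drawn; C9-C8 and C7-O3 break, and C9-C7 and O3-C8 each rise to a double bond.

B: Signs aside, the labelled atoms bear 0.28 e more charge at the transition state than at the reactant end of the path.

A: Of every 100 of the 2,962 steps computed alike whose labelled atoms bear over 0.10 e more charge, signs aside, at the transition state, acetonitrile in the conductor-like model lowers the barrier in 71, leaves it about the same in 20 and raises it in 9: this step is one of the 71 with the lower barrier; in SMD acetonitrile lowers this step's barrier.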